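Here is the step, `C[n:4]1[n:7][c:3](C2OCCO2)[o:1][c:2]1=O>>C[N-:4][N+:7]#[C:3]C1OCCO1.O=[C:2]=[O:1]`: which bonds have to be made and which have to be broken, atom by atom?

The step drawn here, read from left to right, is a loss of carbon dioxide from a 1,3,4-oxadiazol-2(3H)-one to a nitrile imine. Two bonds break, C3-O1 and N4-C2. Every bond on the right joins atoms that were already bonded on the left, with none between a new pair of atoms. The left side is one molecule, built on a five-membered ring of two nitrogens, one oxygen and two carbons. Both broken bonds belong to that ring, and cutting them parts it into two fragments. One fragment holds C2 and O1, and it is the carbon dioxide of the right side: C2-O1 rises to a double bond, which gives C2 two double bonds to oxygen. The other fragment is the open chain running from N4 through N7 to C3, and it is the nitrile imine of the right side. In that chain C3-N7 rises to a triple bond. The drawing of the nitrile imine places a formal negative charge on N4 and a formal positive charge on N7, while the ring on the left is drawn with formal charges nowhere. At N4 sits a methyl group, at C3 a dioxolane ring joined through the carbon between its two oxygens, and at C2 a carbonyl oxygen.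

The class is one in which one molecule becomes two; the geometries, the harmonic frequencies and the energies all come from one level, B3LYP-D3(BJ)/def2-SVP in the gas phase; a reaction energy here is the product side's energy less the reactant side's, taken between the separate, relaxed molecules of the two sides; each species counts as an ideal gas at 1 atm, 298.15 K. This step has an electronic reaction energy of 48.6 kcal/mol; in free energy it stands at 32.3 kcal/mol: a correction of -16.3 kcal/mol. By itself the entropy term is -13.5 kcal/mol: each of the two products has translation and rotation of its own, where the one reactant had a single share; the rest of the correction, -2.8 kcal/mol, is zero-point energy and thermal enthalpy. For the 8,144 computed steps of whatever class in which one molecule becomes two, the largest with 24 non-hydrogen atoms, the corrections centre on a median of -15.1 kcal/mol, with four in five between -17.1 kcal/mol and -13.3 kcal/mol; a step of an unknown class can go by this: take 15.1 kcal/mol off its electronic reaction energy, give or take 2.0 kcal/mol. That margin comes from the steps counted, most of which lose a small molecule, and does not hold for every class: many steps that split a molecule take off about 18 kcal/mol. In this class by itself 111 steps are counted: a median correction of -16.4 kcal/mol, with four in five from -16.9 kcal/mol to -15.7 kcal/mol; this step lies inside that range. For a further step of the class: take 16.4 kcal/mol off its electronic reaction energy to obtain the one in free energy; margin 0.7 kcal/mol (how far that range reaches from its median); what the margin covers is the correction's spread, not the error of a reaction energy. On this step the coarser rule gives 33.5 kcal/mol against 32.3 kcal/mol computed: 1.2 kcal/mol apart, inside the coarser rule's margin of 2.0 kcal/mol. Worked with the class's median, 48.6 kcal/mol less 16.4 kcal/mol comes to 32.2 kcal/mol, 0.1 kcal/mol from the computed 32.3 kcal/mol, inside the class's margin of 0.7 kcal/mol; on this step the class's rule is the closer of the two.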